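How far have the forming carbon-oxygen bond and the breaking carbon-bromine bond each changed at the transition state of this step, and what does that point cost?

The reaction as drawn is `C(C)(C)(C)c1ccc(Cn2c([C:1]([O-:5])=O)cc3ccc(cc32)Cl)cc1.c1(ccc(cc1)F)[CH2:9][Br:7]>>c1c2ccc(cc2n(Cc2ccc(C(C)(C)C)cc2)c1[C:1](=O)[O:5][CH2:9]c1ccc(cc1)F)Cl.[Br-:7]`.

The substrate is `c1cc(Cl)cc2c1cc(n2Cc1ccc(cc1)C(C)(C)C)C([O-])=O` and the fluorobenzyl bromide is `Fc1ccc(cc1)CBr`.

The step is a halide displacement at carbon by a carboxylate.

Read off the drawing, O5-C9 forms and C9-Br7 breaks. O5 carries the negative charge of the substrate and is bonded to C1, the carboxylate carbon, which stands on a ring carbon next to the ring nitrogen. That nitrogen bears a benzyl group with a tert-butyl group on its ring, and the fused benzene ring bears chlorine. C9 is a methylene carbon between Br7 and a ring with fluorine para to it. In the products, Br7 is bromide and carries the negative charge.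

Three questions are open. How far apart are the reacting atoms at the saddle point? Does O5 meet C9 in line with Br7? Which partner gives electrons?

Two lengths bound the answer: C9-Br7 at 1.99 Å at the reactant end of the path and O5-C9 at 1.45 Å at the end of the path. The optimised structure between them has lengths of 2.05 Å for O5-C9 and 2.48 Å for C9-Br7 in the transition state. The same structure has an angle O5-C9-Br7 of 167° at the saddle.

In what follows, GFN2-xTB yielded charges and Wiberg bond orders. The computation yields an O5-C9 bond order of 0.29 in the transition state and a C9-Br7 bond order of 0.49.

C1-O5 is drawn as a single bond on both sides, so does it take any part? The computed structure carries a C1-O5 bond order of 1.36.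

As for the electrons, the substrate has given up charge at the saddle point, and the fluorobenzyl bromide has taken up charge at the saddle point.

What remains is the cost.

The source of geometries and energies is a neural network potential, OrbMol v2.

For this cost, gas-phase electronic energy is meant, measured from the partners' complex, unless noted. The step has a barrier that comes to 13.6 kcal/mol. The path was traced from a single starting conformer. The potential approximates ωB97M-V with def2-TZVPD.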